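What can be said before any energy enters? Start with the drawing: `O=c1o[cH:2][cH:9][cH:4][cH:1]1.CS/[CH:8]=[CH:6]/C>>CS[C@@H:8]1[C@H:1]2C(=O)O[C@H:2]([CH:9]=[CH:4]2)[C@H:6]1C`. On the ring of `O=c1[cH:1][cH:4][cH:9][cH:2]o1`, C1 stands next to the carbonyl carbon and C2 is bonded to the ring oxygen; C4 and C9 lie between them. On `C/[CH:6]=[CH:8]/SC`, C8 carries the methylthio group and C6 carries the methyl group. The step drawn here, read from left to right, is a Diels-Alder reaction of a 2-pyrone with an alkene.

The drawing also says which bonds have to change. Two bonds form, C1-C8 and C2-C6, so the carbon with the sulfur ends up on the carbon beside the carbonyl group, and the carbon with the methyl group ends up on the carbon that holds the ring oxygen. C4-C9 rises to a double bond, and C1-C4, C9-C2 and C8-C6 each drop to a single bond. The carbonyl group and the ring oxygen remain in the product as a bridge between C1 and C2.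

The drawing holds no energy, though. What has to be known next? The saddle point and the minima on both sides were optimised at B3LYP-D3(BJ)/def2-SVP, and the two other levels here, B3LYP/def2-SVP and M06-2X/6-311+G(d,p), are single points on those geometries. A barrier is always a number at some level, so two questions stay open. How far does the barrier differ from one of these levels to another? And how high is it at each? Unless something else is named, barriers are counted from the separated molecules and given in electronic energy, in the gas phase, at B3LYP-D3(BJ)/def2-SVP.

Begin with the level that carries the same basis set in its name. Set against B3LYP-D3(BJ)/def2-SVP, B3LYP/def2-SVP//B3LYP-D3(BJ)/def2-SVP raises the barrier, counted from the separated molecules, by 11.7 kcal/mol; both barriers are in electronic energy in the gas phase. Then comes the level whose name differs in both of its parts. Set against B3LYP-D3(BJ)/def2-SVP, M06-2X/6-311+G(d,p)//B3LYP-D3(BJ)/def2-SVP raises the barrier, counted from the separated molecules, by 2.3 kcal/mol; both barriers are in electronic energy in the gas phase. A shift is only a difference, and a sceptic still asks for the values behind it. One set of structures, the saddle point and the minima on both sides as optimised at B3LYP-D3(BJ)/def2-SVP, gives a barrier in electronic energy above the separated molecules in the gas phase of 14.1 kcal/mol at B3LYP-D3(BJ)/def2-SVP, 25.8 kcal/mol at B3LYP/def2-SVP and 16.4 kcal/mol at M06-2X/6-311+G(d,p).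

Now the two ends of the path. What separates the relaxed molecules `O=c1cccco1` and `C/C=C/SC` from `CS[C@H]1[C@H](C)[C@H]2C=C[C@@H]1C(=O)O2`? The optimised minima yield a reaction energy that comes to -25.4 kcal/mol between the separate, relaxed molecules of the two sides, in electronic energy at B3LYP-D3(BJ)/def2-SVP in the gas phase. A single point on the same minima brings a reaction energy that comes to -14.5 kcal/mol between the separate, relaxed molecules of the two sides, in electronic energy at B3LYP/def2-SVP//B3LYP-D3(BJ)/def2-SVP in the gas phase. The remaining single point brings a reaction energy that comes to -29.9 kcal/mol between the separate, relaxed molecules of the two sides, in electronic energy at M06-2X/6-311+G(d,p)//B3LYP-D3(BJ)/def2-SVP in the gas phase.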